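What becomes of this four-membered ring ketone when it splits into two molecules, and what barrier does the calculation give for that step?

Read the groups off the drawing, `C[CH:8]1[CH2:4][C:6](=O)[CH:7]1N>>C/[CH:8]=[CH:7]\N.O=[C:6]=[CH2:4]`: C7 bears an amino group, its neighbour C8 bears a methyl group, C6 is the carbonyl carbon, and C4 is a methylene between C6 and C8. The steps classed with this one are steps that start from one molecule, taken from two public data sets and computed anew; they share one pattern of bonds with it: two carbon-carbon bonds break and two carbon-carbon single bonds become double bonds. The class takes in which changing bonds share an atom and leaves out all else in a structure; in size the members go up to 10 non-hydrogen atoms.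

The reactant is a cyclobutanone whose ring runs from C4 through C6, C7 and C8 back to C4. C7 and C8 each also carry one hydrogen. C7-C6 breaks, which parts the carbonyl carbon from the amino-bearing carbon. C8-C4 breaks, which parts the methylene from the methyl-bearing carbon. These two bonds share no atom. At the saddle point the reacting atoms C4, C6, C7 and C8 form a ring of four atoms. C7-C8 rises to a double bond with the amino group on C7 and the methyl group on C8, and this is the enamine `C/C=C\N`. C4-C6 rises to a double bond in ketene, `[CH2:4]=[C:6]=O`, where C6 bears the oxygen and C4 bears two hydrogens.

Electronic energies in the gas phase, barriers from the minimum at the reactant end of the path; both levels on geometries from B3LYP-D3(BJ)/def2-SVP. This step's barrier is 44.1 kcal/mol at B3LYP/def2-SVP and 43.4 kcal/mol at B3LYP-D3(BJ)/def2-SVP: it moves by -0.7 kcal/mol. Its class, 67 steps computed alike, has a median of -0.5 kcal/mol for that change, with eight of ten from -1.0 kcal/mol to -0.1 kcal/mol: this step lies inside that span. In the median the class hardly moves, by -0.5 kcal/mol: what matters is the allowance; take the barrier at B3LYP/def2-SVP of a next step computed alike and add the median of its class; the barrier at B3LYP-D3(BJ)/def2-SVP should lie within 0.5 kcal/mol of that: in the class itself that held for eight of ten or more of the steps. Taken as it is, this step's barrier at B3LYP/def2-SVP misses the one at B3LYP-D3(BJ)/def2-SVP by 0.7 kcal/mol; once the median is added the distance is 0.2 kcal/mol (the sum: 43.6 kcal/mol): within the allowance. This step belongs to the 67 steps counted.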